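We begin with the bonds that form and break, and we put the whole step on the board: `[Rh+2:1]<-1<-2<-3<-4(<-[n:5]5c(nc(c(C#N)c5-c5scc[cH:4]5)O)SCC(=O)c5cc(c(cc5)Cl)C)([O:6]C(=[O:3])C)<-[c-]5(C)[c]4([c]1([c]3(C)[c]52C)C)C>>[Rh+2:1]<-1<-2<-3<-4<-5(<-[O:6]=C([OH:3])C)([c:4]6c(-c7c(C#N)c(nc(SCC(c8cc(C)c(cc8)Cl)=O)[n:5]75)O)scc6)<-[c]5([c]1([c-]4([c]3(C)[c]25C)C)C)C`. As drawn, Rh1-C4 and H4-O3 form, and C4-H4 breaks. The step is a metalation of an aromatic carbon by rhodium, with the proton passed to a bound carboxylate. In the starting complex Rh1 bears pentamethylcyclopentadienyl and acetate. The acetate sits on the metal through O6, its O3 hangs free, and N5 of a pyrimidine ring also sits on Rh1. That pyrimidine ring carries a thiophene ring, and the thiophene ring holds C4 with H4 on it. Both geometries and energies stem from OrbMol v2 (a neural network potential). The pyrimidine ring also bears a cyano group, a hydroxy group and a sulfur arm that ends in a ketone on a chloro-methylphenyl ring, and all of these stay as drawn. In the final drawing, C4 and N5 share Rh1 in a new ring that runs through a thiophene carbon and a pyrimidine carbon, and acetic acid stays on the metal through O6.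

Now we ask what the drawing leaves open. How far is C4 from the metal at the outset? How straight is the path of H4 from C4 to O3? Does the acetate let go of Rh1 while H4 crosses? From which form do we count?

At the start C4 touches Rh1, although the drawing gives no bond. Rh1-C4 stands at 2.23 Å at the saddle, against 2.61 Å before the step and 2.03 Å after the step. We follow the travelling hydrogen next. Before the step C4-H4 is 1.08 Å, at the transition state 1.32 Å. At the saddle point H4-O3 is 1.33 Å, after the step 0.98 Å. The angle C4-H4-O3 is 167° at the transition state. Then we turn to the contacts around the metal. Rh1-O6 is 2.05 Å before the step, 2.10 Å at the saddle and 2.17 Å after the step. The angle O6-Rh1-C4 measures 99° at the saddle. The angle N5-Rh1-C4 goes from 76° at the saddle to 78° after the step.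

We write the conditions beside the energies. The complex carries one positive charge, and no counterion was included. The electronic energies hold no zero-point energy, and a hydrogen moves in this step. OrbMol v2 approximates ωB97M-V/def2-TZVPD, and a small network trained at this level on similar steps corrected the electronic energies. The barrier is counted from the form with one free carboxylate arm, not from the chelate. Counting starts at the starting form, in gas-phase electronic energy. The path takes a climb of 6.6 kcal/mol to the saddle point. The path began from one initial conformer. Counted from the start, the final form is 10.9 kcal/mol lower. The final form then faces a barrier of 17.5 kcal/mol for the way back.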